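A: On seeing the structures, the forecaster thought of the small ring at once. The reactant `O=C1CN[CH:2]2[O:7][N:6]12` holds a ring of three atoms, C2, O7 and N6, joined to a ring of five atoms that carries a carbonyl group and an amine nitrogen bonded to C2.

B: And the product?

A: It is `O=C1C[NH+]=[CH:2][N:6]1[O-:7]`. C2-O7 breaks. O7 stays on N6 with a formal negative charge, and the former amine nitrogen is drawn with a double bond to C2 and a formal positive charge. The hydrogen atoms stay where they were.

B: How did the forecaster get from there to a barrier?

A: The forecaster reasoned that opening the small ring would release energy. It reasoned that the lone pair of the amine nitrogen would push toward C2 and support the positive charge growing there. Both effects were expected to keep the barrier down.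

B: What did it set against them?

A: The forecaster argued that charge separation would be costly with no surroundings to steady either end. It thought that the amide nitrogen would give O7 only limited help in carrying negative charge, since its lone pair was assumed to be engaged with the carbonyl group.

B: And the position of the saddle point?

A: The forecaster reasoned that the carbon-oxygen bond would have to be largely gone before the two charged ends could pay for the separation. It therefore expected a late transition state with a strongly stretched C2-O7 distance.

B: Then the geometry. How long is the bond at each place?

A: The calculation gives C2-O7 at 1.41 Å at the reactant end of the path, and then C2-O7 at 2.00 Å at the transition state. The reacting atoms still form a ring of three atoms there, and the saddle point has a single imaginary frequency of 386i cm-1.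

B: What do bond orders and charges mean in what comes next?

A: Throughout, charges are IAO charges and bond orders are Wiberg bond orders in the IAO basis, at B3LYP-D3(BJ)/def2-SVP. The calculation finds C2-O7 with a bond order of 0.35 at the transition state, alongside C2-N6 with a bond order of 1.16 and N6-O7 with a bond order of 0.97.

B: How far along is the breaking bond by that count?

A: By the calculation, C2-O7 has covered 93% of the way to its product bond order. As for the course of the path, the path has a single stage.

B: Does charge collect on the oxygen?

A: The calculation puts -0.34 e on O7 at the reactant end of the path and 0.27 e on C2. At the saddle point it puts -0.55 e on O7 at the transition state and 0.21 e on C2. By these charges, the forecaster's guess that positive charge would grow on C2 does not hold.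

B: Now the energies. Which convention?

A: For these, the level is M06-2X/def2-TZVP//B3LYP-D3(BJ)/def2-SVP in the gas phase and the energies are given in electronic energy, unless something else is named; a barrier is counted from the minimum at the reactant end of the path. The calculation gives a barrier of 29.7 kcal/mol in electronic energy above the minimum at the reactant end of the path at M06-2X/def2-TZVP//B3LYP-D3(BJ)/def2-SVP in the gas phase.

B: How do the other functionals see the same point?

A: According to the calculations, the same saddle point gives a barrier in electronic energy above the minimum at the reactant end of the path in the gas phase of 23.3 kcal/mol at B3LYP-D3(BJ)/def2-SVP, 27.4 kcal/mol at ωB97M-V/def2-TZVP and 29.7 kcal/mol at M06-2X/def2-TZVP. For the whole step the calculation gives a reaction energy of -2.6 kcal/mol in electronic energy between the minima at the two ends of the path at M06-2X/def2-TZVP//B3LYP-D3(BJ)/def2-SVP in the gas phase.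

B: Then the verdicts, one at a time. The distance?

A: On that item, the blind forecast of 2.05 Å for C2-O7 at the transition state came out 0.05 Å too long, which counts as a hit.

B: The position?

A: Here the blind forecast that the transition state would be late holds: the transition state is late.

B: And the height?

A: On the height, the blind forecast of 22.0 kcal/mol for the barrier in electronic energy above the minimum at the reactant end of the path at M06-2X/def2-TZVP//B3LYP-D3(BJ)/def2-SVP in the gas phase came out 7.7 kcal/mol too low.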